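I start with what the forecaster had. It saw the structures, the bonds that change, the level and the medium. It saw no number of the calculation. So I put myself there and read the drawing. The reaction as drawn is `N[CH:2]=[CH2:5].[H]/[N:4]=[CH:6]/[CH2:9]C>>C[CH:9]1[CH:2](N)[CH2:5][NH:4][CH2:6]1`. Here partner A is `[H]/[N:4]=[CH:6]/[CH2:9]C`, which bears H9, N4, C6 and C9, and partner B is `[CH2:5]=[CH:2]N`, which bears C2 and C5.

Now the atoms, one by one. C2 carries the amino group and is double-bonded to C5, a methylene end. C6 is double-bonded to N4, and N4 bears a hydrogen. C9 is joined to C6 and bears a methyl group and H9. The product is a five-membered ring made of C9, C2, C5, N4 and C6. The amino group stays on C2, and the methyl group stays on C9. Three bonds form: C2-C9, C5-N4 and C6-H9. C9-H9 breaks. C6-N4 drops to a single bond, and so does C2-C5. So H9 travels from C9 to C6 in the same step that closes the ring.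

Next, the reasoning of the forecast. The forecaster reasoned that H9 had to swing from C9 to C6 while both ring bonds were still forming. It thought this motion geometrically demanding. The forecaster judged a hydrogen shift of this kind expensive in itself. It expected a barrier above that of an ordinary cycloaddition. The forecaster reasoned that C2-C9 should sit at the distance typical of a forming carbon-carbon bond at a saddle point. H9 was expected roughly midway, so C6-H9 should be somewhat longer than a finished carbon-hydrogen bond. The forecaster reasoned that a clearly exothermic reaction would push the saddle point toward the reactants. It thought the demanding hydrogen transfer would keep it from being truly early. It concluded that the transition state would be central.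

Now the calculation, and I take the climb to begin with. Energies are given in electronic energy at ωB97M-V/def2-TZVP//B3LYP-D3(BJ)/def2-SVP in the gas phase, unless something else is named, and a barrier is counted from the separated molecules. One figure for the climb is a 71.5 kcal/mol barrier in electronic energy above the separated molecules at B3LYP-D3(BJ)/def2-SVP in the gas phase. The figure I settle on is a 78.6 kcal/mol barrier in electronic energy above the separated molecules at ωB97M-V/def2-TZVP//B3LYP-D3(BJ)/def2-SVP in the gas phase. The blind forecast of 45.0 kcal/mol for the barrier in electronic energy above the separated molecules at ωB97M-V/def2-TZVP//B3LYP-D3(BJ)/def2-SVP in the gas phase lies 33.6 kcal/mol under the calculated value.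

Which partner carries the cost? I look at each one, pulled into its shape at the saddle point. The electronic distortion energy of partner A at B3LYP-D3(BJ)/def2-SVP in the gas phase, 78.0 kcal/mol, is larger than that of partner B, 3.4 kcal/mol. Against that cost stands an electronic interaction energy of -9.8 kcal/mol between the two distorted partners at the transition state at B3LYP-D3(BJ)/def2-SVP in the gas phase. I check the frontier orbitals as well, since two pairings are open. The gap from the HOMO of partner A to the LUMO of partner B at B3LYP-D3(BJ)/def2-SVP, 8.2 eV, is larger than the gap from the HOMO of partner B to the LUMO of partner A at B3LYP-D3(BJ)/def2-SVP, 5.5 eV.

Now the geometry, bond by bond. I begin with the new carbon-carbon bond. The optimised structure has C2-C9 at 2.43 Å at the transition state, and the finished ring has C2-C9 at 1.57 Å at the product end of the path. The blind forecast of 2.20 Å for C2-C9 at the transition state is 0.23 Å shorter than the calculated value.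

On to the hydrogen and the carbon that receives it. The saddle point carries C6-H9 at 1.21 Å, and the finished ring carries C6-H9 at 1.10 Å at the product end of the path. The blind forecast of 1.40 Å for C6-H9 at the transition state is 0.19 Å longer than the calculated value.

Two bonds remain. For the new carbon-nitrogen bond, the saddle point has C5-N4 at 2.36 Å, and the ring has C5-N4 at 1.46 Å at the product end of the path. For the bond that breaks, the reactant end has C9-H9 at 1.11 Å at the reactant end of the path, and the saddle point has C9-H9 at 1.58 Å at the transition state.

Lengths alone leave the look of the transition state open, so I turn to electrons. By bond order is meant the Wiberg bond order in the IAO basis, by charge the IAO charge, at B3LYP-D3(BJ)/def2-SVP. I take the two ring bonds to begin with. C2-C9 has made 25% of its change in bond order at the transition state, and C5-N4 has made 25% of its change in bond order. Then the two bonds to the travelling hydrogen. C6-H9 has made 64% of its change in bond order, and C9-H9 has made 72% of its change in bond order. I set one ring bond beside the hydrogen. The bond order of C2-C9 at the transition state, 0.24, is smaller than that of C6-H9, 0.61.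

I also want the charges at the two carbons that exchange H9. The donor carbon goes from -0.25 e on C9 at the reactant end of the path to -0.12 e on C9 at the transition state. The receiving carbon goes from 0.08 e on C6 at the reactant end of the path to -0.06 e on C6 at the transition state.

One question is left: how does the whole path run, and where on it does the saddle point stand? The path has a single stage. On average the four forming and breaking bonds stand at 47% of their change in bond order at the transition state. The blind forecast that the transition state would be central holds: the transition state is central.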